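`FC(F)[C:5]#[N+:1][S-:8].CS[CH:3]=[CH2:7]`

Both reactions use the same alkene, `[CH2:7]=[CH:3]SC`, and the same kind of three-atom chain, with carbon C5 bound to nitrogen N1 and N1 bound to sulfur S8. In both, two bonds form in the same step: C5-C7 joins the chain's carbon to the methylene end of the alkene, and S8-C3 joins the chain's sulfur to the carbon bearing the methylsulfanyl group. The reaction with the substituted chain is drawn as `FC(F)[C:5]#[N+:1][S-:8].CS[CH:3]=[CH2:7]>>CS[C@@H:3]1[S:8][N:1]=[C:5](C(F)F)[CH2:7]1`, and the one with the plain chain as `[CH:5]#[N+:1][S-:8].CS[CH:3]=[CH2:7]>>CS[C@@H:3]1[S:8][N:1]=[CH:5][CH2:7]1`. C5-N1 is drawn triple on the left of the arrow and double on the right. C7-C3 drops to a single bond. The product `CS[C@H]1CC(C(F)F)=NS1` has a five-membered ring, and so does its partner `CS[C@H]1CC=NS1`.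

One thing differs. C5 carries a hydrogen in one member and a difluoromethyl group in the other, and C5 gains a bond in this step, so the change sits directly on a reacting atom. S8 stands at the other end of the chain, separated from C5 by N1. What does the change do to the barrier? Does it touch the new bond at C5, the new bond at S8, or both? What becomes of the charge on C5?

For the energies, unless something else is named, an energy here is an electronic energy at ωB97M-V/def2-TZVP on geometries from B3LYP-D3(BJ)/def2-SVP in the gas phase, and a barrier is counted from the separated molecules. In the calculation, from the hydrogen member to the difluoromethyl member the barrier in electronic energy above the separated molecules at ωB97M-V/def2-TZVP//B3LYP-D3(BJ)/def2-SVP in the gas phase goes down by 4.9 kcal/mol, from 6.5 kcal/mol to 1.6 kcal/mol.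

The two transition states come next, and for these by bond order is meant the Wiberg bond order in the IAO basis, by charge the IAO charge, at B3LYP-D3(BJ)/def2-SVP. Along the path, the transition state is early in both members. The group stands on C5. The next bond to ask about is C5-C7. In the optimised structures, C5-C7 at the transition state of the difluoromethyl member, 2.23 Å, is longer than that bond at the transition state of the hydrogen member, 2.18 Å. Then comes the bond at the other end of the chain. Here S8-C3 at the transition state of the hydrogen member, 3.16 Å, is shorter than that bond at the transition state of the difluoromethyl member, 3.30 Å.

The atom that bears the change can also be read by its charge. On this atom, the charge on C5 at the transition state of the difluoromethyl member, 0.06 e, is more positive than that at the transition state of the hydrogen member, -0.04 e. At three further atoms of the new ring, the two members are about the same in the charge on S8, the charge on C7 and the charge on C3, all at the transition state.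

Where does each step end? With the ring closed, the reaction energy in electronic energy between the separate, relaxed molecules of the two sides at ωB97M-V/def2-TZVP//B3LYP-D3(BJ)/def2-SVP in the gas phase for the hydrogen member, -54.5 kcal/mol, is higher than that for the difluoromethyl member, -63.0 kcal/mol.

Does the S8-C3 distance at the transition state go along with the barrier here?

In this pair the lower barrier in electronic energy above the separated molecules at ωB97M-V/def2-TZVP//B3LYP-D3(BJ)/def2-SVP in the gas phase goes with the longer S8-C3 distance at the transition state.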